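Which groups sit on or next to the reacting atoms of `C=CC[N+:8](=[CH2:9])[O-:1].CS[C:2]#[CH:6]>>C=CC[N:8]1[CH2:9][C:2](SC)=[CH:6][O:1]1`? The left side holds two separate molecules. In the nitrone, C9 is a methylene end with two hydrogens, doubly bonded to N8. N8 carries the formal positive charge and an allyl group, and O1, singly bonded to N8, carries the formal negative charge. In the alkyne, C2 bears a methylthio group through its sulfur, and C6 bears one hydrogen.

As drawn, from left to right, this step is a 1,3-dipolar cycloaddition of a nitrone to an alkyne.

Which bonds are new on the product side? Two bonds form: C9-C2 joins the methylene end to the sulfur-bearing carbon, and O1-C6 joins the oxygen to the carbon with the hydrogen.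

Which bonds are gone? As drawn, none breaks. C9-N8 drops to a single bond, and C2-C6, a triple bond in the alkyne, stands as a double bond in the product.

What does the right side hold? It holds one molecule with no formal charges and a five-membered ring, running N8, C9, C2, C6, O1 and closed by the bond from O1 back to N8. C9 is now a ring methylene group, and the methylthio group stands on an alkene carbon.

Electronic energies in the gas phase are used throughout; both levels are run on one set of geometries, from B3LYP-D3(BJ)/def2-SVP; a reaction energy is the difference between the separate, relaxed molecules of the two sides. This step's reaction energy reads -44.1 kcal/mol at B3LYP/def2-SVP and -51.2 kcal/mol at B3LYP-D3(BJ)/def2-SVP: a shift of -7.1 kcal/mol. Among the 416 steps counted for this class, the median shift is -6.9 kcal/mol and eight of ten fall between -8.7 kcal/mol and -5.4 kcal/mol; among those counted, this step lies inside that span. With a further step of this class in hand, the estimate of the reaction energy at B3LYP-D3(BJ)/def2-SVP is the value at B3LYP/def2-SVP less 6.9 kcal/mol, with a margin of 1.8 kcal/mol, as far as that span reaches from the median; the margin is on the shift between the two levels alone, not on how accurate either level is. Worked on this step, -44.1 kcal/mol less 6.9 kcal/mol makes -51.0 kcal/mol, against -51.2 kcal/mol at B3LYP-D3(BJ)/def2-SVP; the difference, 0.2 kcal/mol, is inside the margin.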